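`[H]/N=[CH:7]\[CH:2](C)[C:9](=O)[O:4]C`

Both reactants are methyl esters whose alpha carbon C2 also bears an imine carbon, C7. In the methyl member, `[H]/N=[CH:7]\[CH:2](C)[C:9](=O)[O:4]C`, C2 carries a methyl group; in the hydrogen member, `[H]/N=[CH:7]\[CH2:2][C:9](=O)[O:4]C`, a hydrogen stands in its place. Nothing else is changed. The varied group sits directly on a reacting atom: C2 is one of the four atoms C2, C7, O4 and C9 that make up the ring of the transition state. Set side by side, reactant and products show three bonds that are made or unmade. C2-C7 breaks, C9-O4 breaks, and C7-O4 forms. The products are a ketene built on C2 and C9, `CC=C=O` or `C=C=O`, and the methoxy imine `[H]/N=C\OC`, common to both members.

From the structures alone, the forecaster reasoned that C2 would flatten at the transition state and take on double-bond character toward C9. A methyl group on such a carbon was expected to stabilise the emerging pi system, and the methyl-bearing ketene was expected to be the better stabilised product. The forecaster thought that the methyl group would cost something in a tight four-membered arrangement and would disfavour negative charge on C2. The forecaster judged that the electronic help should outweigh these costs by a small margin.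

For the energies, the level is B3LYP-D3/TZVP in the gas phase and the energies are given in electronic energy, unless something else is named; a barrier is counted from the reactant as the data set optimised it on its own. The energies are the RGD1 data set's own, at B3LYP-D3/TZVP; the set assigned each saddle point to its reaction with a trained classifier and reports no path followed from any of them at a DFT level; bond orders and charges are ours, at B3LYP-D3(BJ)/def2-SVP on the data set's geometries. On the two barriers: the blind forecast that the methyl member would have the lower barrier does not hold: the barrier in electronic energy at B3LYP-D3/TZVP in the gas phase (above the reactant as the data set optimised it on its own) for the hydrogen member, 75.5 kcal/mol, and that for the methyl member, 76.3 kcal/mol, are about the same. As a difference, the barrier in electronic energy at B3LYP-D3/TZVP in the gas phase (above the reactant as the data set optimised it on its own) of the methyl member and that of the hydrogen member lie 0.8 kcal/mol apart, which counts as about the same.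

The transition states are described next, and the charges are IAO charges and the bond orders are of Wiberg's kind, in the IAO basis, at B3LYP-D3(BJ)/def2-SVP on the data set's geometries. The methyl group stands on C2. The bond to ask about next is C2-C7. The calculation finds that C2-C7 is further along than C7-O4 at the transition state of the methyl member, and that C2-C7 is further along than C7-O4 at the transition state of the hydrogen member. For the two bonds to O4, at the transition state of the hydrogen member, C7-O4 and C9-O4 are about equally far along. As to position, the transition state is central in both members. The charge on the substituted carbon is where the two pictures part: the charge on C2 at the transition state of the hydrogen member, -0.49 e, is more negative than that at the transition state of the methyl member, -0.30 e. For the remaining quantities the calculation finds that the two members are about the same in the mean share of their change in bond order that the three forming and breaking bonds have made, the charge on C7, the charge on C9, the charge on O4 and the synchronicity, all at the transition state. For the product side the calculation finds that the reaction energy in electronic energy at B3LYP-D3/TZVP in the gas phase (between the molecules of the two sides, each as the data set optimised it on its own) for the methyl member, 33.9 kcal/mol, is higher than that for the hydrogen member, 31.4 kcal/mol. At this level, and counted from each member's own reactant, the forecast that the methyl-bearing ketene would be the better stabilised product does not hold.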